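`CC(C)(C)O[C:4](=[CH2:3])[CH2:5][Se@@:8](C)=[O:7]>>CC(C)(C)O[C:4]([CH2:3][O:7][Se:8]C)=[CH2:5]`

`C[Se@@:8]([CH2:5][C:4](c1ccccc1)=[CH2:3])=[O:7]>>C[Se:8][O:7][CH2:3][C:4](c1ccccc1)=[CH2:5]`

The two reactions drawn here belong to one class: read from left to right, each is a [2,3]-sigmatropic rearrangement of an allylic sulfoxide or selenoxide (the Mislow-Evans type).

What stays the same in the tert-butoxy member and the phenyl member is the reacting framework. Selenium Se8 carries a methyl group and the oxygen O7, and it is joined through the methylene carbon C5 to C4, which is double-bonded to the terminal methylene carbon C3. In each reaction, the new bond C3-O7 forms and C5-Se8 breaks in the same step. C3-C4 drops to a single bond, C4-C5 rises to a double bond, and Se8-O7 drops to a single bond. At the transition state the reacting atoms C3, C4, C5, Se8 and O7 form a ring of five atoms.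

The one group that is changed stands on C4: a tert-butoxy group, attached through its oxygen, in the tert-butoxy member, and a phenyl ring, attached through one ring carbon, in the phenyl member. This group sits next to C3, where a bond forms, and next to C5, where a bond breaks. Each product has the chain in which C3 carries O7, O7 carries Se8, and Se8 carries its methyl group, with C5 as the new terminal methylene.

Two barriers that lie 1.0 kcal/mol or less apart count as too close to call; the two barriers have the same kind of zero: the reactant at its lowest located minimum; electronic energy and the gas phase apply to every barrier here; one set of geometries, from B3LYP-D3(BJ)/def2-SVP, serves both levels.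

At B3LYP/def2-SVP the barrier is 15.2 kcal/mol for the tert-butoxy member and 9.8 kcal/mol for the phenyl member, a gap of 5.4 kcal/mol with the phenyl member as the lower.

For the tert-butoxy member the barrier at B3LYP-D3(BJ)/def2-SVP is 13.4 kcal/mol, for the phenyl member it is 9.4 kcal/mol: the two lie 4.0 kcal/mol apart, and the phenyl member has the lower barrier.

With the change of level the tert-butoxy member's barrier moves by -1.8 kcal/mol and the phenyl member's by -0.4 kcal/mol; the phenyl member's barrier less the tert-butoxy member's makes a gap of -5.4 kcal/mol before the change and of -4.0 kcal/mol after, a move of 1.4 kcal/mol.

Taking the counted pairs of the class together, 156 pairs of 125 reactions, by size, the median move is 0.9 kcal/mol for a barrier and 0.5 kcal/mol for a gap, and eight gaps of ten move by 1.6 kcal/mol or less; of the 88 pairs whose gap is called at B3LYP/def2-SVP, the order at B3LYP-D3(BJ)/def2-SVP is the same in 72, the reverse in none and too close to call in 16; the count takes in this pair too.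

For a further pair of this class, the gap at B3LYP-D3(BJ)/def2-SVP is estimated as the gap at B3LYP/def2-SVP, plus or minus 1.6 kcal/mol in eight cases of ten; the barriers themselves move somewhat further: 0.9 kcal/mol in the median against 0.5 kcal/mol, less than twice as far; none of these numbers says how accurate either level is.

This pair's own move of the gap, 1.4 kcal/mol, lies within the 1.6 kcal/mol that covers eight cases of ten; the order of the two holds, with the phenyl member the lower at B3LYP/def2-SVP as at B3LYP-D3(BJ)/def2-SVP.

How often such an estimate holds was counted on some computed cases of the class; for further cases it may hold less often.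

The barriers are better taken from ωB97M-V/def2-TZVP, which on the same geometries gives 23.6 kcal/mol for the tert-butoxy member and 17.6 kcal/mol for the phenyl member.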